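What is the barrier of the step `C/[N+:7]([CH2-:1])=[CH:3]/[C:9](C)=O.C/[CH:4]=[CH:2]/OC(F)(F)F>>C[N:7]1[CH2:1][C@@H:4](C)[C@H:2](OC(F)(F)F)[C@@H:3]1[C:9](C)=O`, and how does its value depend on the way it is counted?

C1 is a methylene end on N7, which also bears a methyl group. C3 carries the acetyl group, with C9 as its carbonyl carbon. On the alkene, C4 bears a methyl group and C2 bears the oxygen that carries the trifluoromethyl group. Two bonds form, C3-C2 and C1-C4, and C2-C4 and C3-N7 drop to single bonds. The drawn product holds a five-membered ring. The step drawn here, read from left to right, is a 1,3-dipolar cycloaddition of an azomethine ylide to an alkene. The transition state of this path is endo, with the acetyl carbonyl group s-cis to the reacting C3-N7 double bond. Endo and exo go by the alkene's methyl group here, and not by its ether group.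

The forecaster reasoned that the acetyl group would drain charge from the dipole. It thought that the trifluoromethyl group would weaken the donation of the oxygen. The forecaster judged the orbital match mediocre, so it expected a barrier above that of the same ylide with an electron-poor alkene. The forecaster reasoned that two pi bonds would give way to two sigma bonds, which should make the step strongly downhill. The acetyl stabilization of the reactant was expected to trim that only modestly.

Unless something else is named, barriers are counted from the separated molecules and given in electronic energy, in the gas phase, at ωB97M-V/def2-TZVP//B3LYP-D3(BJ)/def2-SVP. The calculation gives a barrier of 9.1 kcal/mol at ωB97M-V/def2-TZVP//B3LYP-D3(BJ)/def2-SVP in the gas phase, in electronic energy, above the separated molecules. The blind forecast of 15.0 kcal/mol for the barrier in electronic energy above the separated molecules at ωB97M-V/def2-TZVP//B3LYP-D3(BJ)/def2-SVP in the gas phase lies 5.9 kcal/mol over the calculated value.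

Now the kind of energy. Zero-point energy is the vibrational energy that a molecule keeps even in its lowest state. Including this term leads to a barrier of 10.3 kcal/mol at ωB97M-V/def2-TZVP//B3LYP-D3(BJ)/def2-SVP in the gas phase, in electronic energy with zero-point energy, above the separated molecules. Enthalpy brings a barrier of 9.8 kcal/mol at ωB97M-V/def2-TZVP//B3LYP-D3(BJ)/def2-SVP in the gas phase, in enthalpy, above the separated molecules. The step then shows a barrier of 23.2 kcal/mol at ωB97M-V/def2-TZVP//B3LYP-D3(BJ)/def2-SVP in the gas phase, in free energy (harmonic, 1 atm), above the separated molecules. The Grimme treatment of the low modes yields a barrier of 24.3 kcal/mol at ωB97M-V/def2-TZVP//B3LYP-D3(BJ)/def2-SVP in the gas phase, in free energy (low modes after Grimme, 1 atm), above the separated molecules. A change of standard state gives a barrier of 21.3 kcal/mol at ωB97M-V/def2-TZVP//B3LYP-D3(BJ)/def2-SVP in the gas phase, in free energy (harmonic, 1 M), above the separated molecules. The same change on the Grimme treatment yields a barrier of 22.4 kcal/mol at ωB97M-V/def2-TZVP//B3LYP-D3(BJ)/def2-SVP in the gas phase, in free energy (low modes after Grimme, 1 M), above the separated molecules.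

The count can also start from the complex that the two molecules form. From that zero the saddle point stands at a barrier of 14.6 kcal/mol at ωB97M-V/def2-TZVP//B3LYP-D3(BJ)/def2-SVP in the gas phase, in electronic energy, above the complex of the two partners. The free-energy count from the same zero comes to a barrier of 18.3 kcal/mol at ωB97M-V/def2-TZVP//B3LYP-D3(BJ)/def2-SVP in the gas phase, in free energy (harmonic, 1 M), above the complex of the two partners.

Now the end of the path. The step has a -49.4 kcal/mol reaction energy at ωB97M-V/def2-TZVP//B3LYP-D3(BJ)/def2-SVP in the gas phase, in electronic energy, between the minima at the two ends of the path. The geometry level has a -42.4 kcal/mol reaction energy at B3LYP-D3(BJ)/def2-SVP in the gas phase, in electronic energy, between the minima at the two ends of the path. The two sides show a -57.4 kcal/mol reaction energy at ωB97M-V/def2-TZVP//B3LYP-D3(BJ)/def2-SVP in the gas phase, in electronic energy, between the separate, relaxed molecules of the two sides. The blind forecast of -38.0 kcal/mol for the reaction energy in electronic energy between the separate, relaxed molecules of the two sides at ωB97M-V/def2-TZVP//B3LYP-D3(BJ)/def2-SVP in the gas phase lies 19.4 kcal/mol over the calculated value.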